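Question: how high is the barrier of `N[CH:7]([C:4](=O)[N:9]=[CH2:3])[CH3:5]>>N[CH:7]=[CH2:5].O=[C:4]=[N:9][CH3:3]`, and what does the top of that barrier look like?

The forecaster could see the structures, the bonds that change, the level and the medium; it could see no number of the calculation. In `[CH2:3]=[N:9][C:4](=O)[CH:7]([CH3:5])N` the saturated carbon C7 bears an amino group, the methyl carbon C5 and the carbonyl carbon C4. H5 sits on C5, C4 is bonded to N9, and N9 is double-bonded to the methylene end C3. The drawn change runs as follows: C3-H5 forms, C5-H5 breaks and C7-C4 breaks, while C7-C5 rises to a double bond, C4-N9 rises to a double bond and C3-N9 drops to a single bond. The fragments are `C=CN` and `CN=C=O`. The reacting atoms form a ring of six atoms at the transition state.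

The forecaster reasoned that the amino group on C7 would stabilise the emerging enamine fragment and lower the barrier. The forecaster argued that the carbonyl on C4 and the imine at C3 would make the acceptor end electrophilic and the hydrogen transfer favourable. The forecaster judged that the forming isocyanate would add a strong pull. The forecaster thought that a strong carbon-carbon bond breaking in the same step would hold the barrier up, with the hydrogen passing through a bent arrangement. The forecaster concluded that the barrier would lie above that of ordinary polar steps and beneath that of an all-carbon retro-ene. The hydrogen should stand partway between C5 and C3, and the carbon-carbon bond should be substantially broken for the enamine to develop. The forecaster inferred that both coordinates would be partway along and the transition state central.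

Now to the calculation. What follows is electronic energy at ωB97M-V/def2-TZVP on geometries from B3LYP-D3(BJ)/def2-SVP in the gas phase wherever nothing else is named, with each barrier counted from the minimum at the reactant end of the path. The barrier in electronic energy above the minimum at the reactant end of the path in the gas phase, always with the saddle point and the minima on both sides as optimised at B3LYP-D3(BJ)/def2-SVP, comes to 41.2 kcal/mol at B3LYP-D3(BJ)/def2-SVP, 48.1 kcal/mol at M06-2X/def2-TZVP and 51.1 kcal/mol at ωB97M-V/def2-TZVP. The blind forecast of 38.0 kcal/mol for the barrier in electronic energy above the minimum at the reactant end of the path at ωB97M-V/def2-TZVP//B3LYP-D3(BJ)/def2-SVP in the gas phase lies 13.1 kcal/mol under the calculated value. The step as a whole comes to a reaction energy of 2.8 kcal/mol in electronic energy between the minima at the two ends of the path at ωB97M-V/def2-TZVP//B3LYP-D3(BJ)/def2-SVP in the gas phase.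

What happens at the top of this climb? The path runs in one stage, and the structure there has a single imaginary frequency of 1114i cm-1. C3-H5 makes up 51% of the stretching of the three forming and breaking bonds in the imaginary mode, and C5-H5 makes up 46% of the stretching of the three forming and breaking bonds in the imaginary mode. C7-C4 makes up 3% of the stretching of the three forming and breaking bonds in the imaginary mode.

Take the bond that H5 leaves. The optimised structures have a C5-H5 distance of 1.10 Å at the reactant end of the path and a C5-H5 distance of 1.32 Å at the transition state. The forecast of 1.35 Å for C5-H5 is 0.03 Å longer than the calculated value and counts as a hit. Then the carbon-carbon bond: the path holds a C7-C4 distance of 1.53 Å at the reactant end of the path and a C7-C4 distance of 2.00 Å at the transition state. The forecast of 2.10 Å for C7-C4 is 0.10 Å longer than the calculated value and counts as a hit. The new bond to H5 comes out with a C3-H5 distance of 1.38 Å and a C3-H5 distance of 1.10 Å at the product end of the path. C3-H5 at the transition state, 1.38 Å, is longer than C5-H5, 1.32 Å.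

The electrons come next. Bond orders are Wiberg bond orders in the IAO basis and charges are IAO charges, at B3LYP-D3(BJ)/def2-SVP. On the carbon that receives H5 the calculation shows C3 with a charge of -0.06 e at the reactant end of the path and C3 with a charge of -0.18 e at the transition state. The carbon that gives it up appears as C5 with a charge of -0.39 e at the reactant end of the path and C5 with a charge of -0.33 e at the transition state. The travelling atom itself is H5 with a charge of 0.13 e at the reactant end of the path and H5 with a charge of 0.14 e at the transition state.

The three bonds that form or break carry a bond order of 0.43 for C3-H5, a bond order of 0.51 for C5-H5 and a bond order of 0.43 for C7-C4. The bond order of C5-H5 at the transition state, 0.51, is larger than that of C7-C4, 0.43. The other three bonds on the list stand at a bond order of 1.32 for C7-C5 at the transition state, a bond order of 1.65 for C4-N9 and a bond order of 1.34 for C3-N9.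

How far along the path does the structure at the top stand? C3-H5 has made 46% of its change in bond order, and C5-H5 has made 48% of its change in bond order. C7-C4 has made 55% of its change in bond order. C5-H5 and C3-H5 are about equally far along at the transition state. On average the three forming and breaking bonds stand at 50% of their change in bond order at the transition state, and the structure has a synchronicity of 0.95 at the transition state. The blind forecast that the transition state would be central holds: this is a central transition state.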